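`C[C:9]1=[C:6](N)C[O:5][C:4]1=O`

The bonds to be made and broken lie among the labelled atoms C6, O5, C4 and C9 of `C[C:9]1=[C:6](N)C[O:5][C:4]1=O>>C[C:9](=[C:4]=O)[C@@:6]1(N)C[O:5]1`. In this step a carbon-oxygen bond forms, a carbon-oxygen bond breaks, a carbon-carbon single bond becomes a double bond and a carbon-carbon double bond becomes a single bond; the steps of its class, steps that start from one molecule, taken from two public data sets and computed anew, all share this pattern of bonds between the same elements. For the class it counts which bonds change and which of them share an atom, nothing else in the molecule; no member has more than 10 non-hydrogen atoms.

What is the starting molecule? It is a lactone with a five-membered ring: C4, O5, a methylene carbon, C6 and C9 in turn. C4 is the carbonyl carbon of the ester group and bears the oxygen outside the ring. O5 is the ring oxygen, bonded to C4 and to the methylene carbon. C6 and C9 share the ring's double bond; C6 bears the amino group and C9 the methyl group.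

Where does O5 end up? C4-O5 breaks, which opens the lactone ring, and C6-O5 forms.

What becomes of the carbon skeleton? C6-C9 drops to a single bond and C4-C9 rises to a double bond.

What is new in the product? An epoxide ring of three atoms, C6, O5 and the methylene carbon, and a ketene, in which C4 is doubly bonded to C9 and to its oxygen. C6, a stereocentre as drawn, joins the epoxide to the ketene through C6-C9 and bears the amino group.

Geometries from B3LYP-D3(BJ)/def2-SVP; on them electronic energies in the gas phase, barriers from the minimum at the reactant end of the path. At M06-2X/def2-TZVP this step's barrier is 68.6 kcal/mol, at ωB97M-V/def2-TZVP 65.8 kcal/mol: a move by -2.8 kcal/mol. Among the 302 steps of its class computed alike the median move is -3.6 kcal/mol; between -4.7 kcal/mol and -2.9 kcal/mol lie eight of ten: this step lies over the upper end of that span. For a next step of this class computed alike, add the class's median to its barrier at M06-2X/def2-TZVP and allow 1.1 kcal/mol either way for the barrier at ωB97M-V/def2-TZVP: the sum lay that near in eight of ten or more of the steps counted. If nothing is added, this step's barrier at M06-2X/def2-TZVP is 2.8 kcal/mol off the one at ωB97M-V/def2-TZVP; once the median is added the distance is 0.8 kcal/mol (the sum: 65.0 kcal/mol): within the allowance; the allowance is the longer of the span's two sides from the median, so a step beyond the end nearer the median can still lie within the allowance. This step is one of the 302 steps counted.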